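`C/[N:8]=[CH:5]/[C:9](OC(F)(F)F)=[N+:2]=[N-:4]>>C[n:8]1[cH:5][c:9](OC(F)(F)F)[n:2][n:4]1`

`C/[N:8]=[CH:5]/[CH:9]=[N+:2]=[N-:4]>>C[n:8]1[cH:5][cH:9][n:2][n:4]1`

Read from left to right, both reactions drawn here are of one class: each is a ring closure of an alpha-diazoimine to a 1,2,3-triazole.

Both starting molecules share one backbone: a methyl group on N8, a double bond from N8 to C5, a single bond from C5 to C9, and a diazo end that runs from C9 through N2 to N4. Each is an open chain, with the imine at one end and the diazo group at the other, and C5 carries a hydrogen in both. As a bench chemist, I look for what has to be joined, and here it is the two ends of the chain. N8-N4 forms, and that new bond closes the ring. No bond is broken and no atom leaves, so each product has the same atoms as its starting molecule. In the same step, C5-C9 rises to a double bond, and N8-C5 and C9-N2 each drop to a single bond.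

The one change is the group on C9: the trifluoromethoxy member has a trifluoromethoxy group there, bound through its oxygen, and the hydrogen member has a hydrogen. C9 is neither end of the new bond. It is joined to C5 and N2, and these two are the atoms next to N8 and N4.

Each product is a five-membered ring. Going round it, the atoms are N8, C5, C9, N2 and N4, with the methyl group still on N8 and the varied group still on C9.

Both levels are asked on one set of geometries, optimised at B3LYP-D3(BJ)/def2-SVP; no lower barrier is named where the two lie within 1.0 kcal/mol; for either member a barrier is the height above the reactant at its lowest located minimum; all barriers here are electronic energies in the gas phase.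

At M06-2X/def2-TZVP one finds a barrier of 9.2 kcal/mol for the trifluoromethoxy member and of 12.2 kcal/mol for the hydrogen member; between the two lies a gap of 3.0 kcal/mol, the trifluoromethoxy member being the lower.

At ωB97M-V/def2-TZVP, the trifluoromethoxy member has a barrier of 7.6 kcal/mol and the hydrogen member one of 9.7 kcal/mol; the trifluoromethoxy member's is the lower by 2.1 kcal/mol.

From M06-2X/def2-TZVP to ωB97M-V/def2-TZVP the trifluoromethoxy member's barrier moves by -1.6 kcal/mol and the hydrogen member's by -2.5 kcal/mol; with its sign, as the hydrogen member's barrier less the trifluoromethoxy member's, the gap reads +3.0 kcal/mol and then +2.1 kcal/mol: a move of 0.9 kcal/mol.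

With 31 pairs of 31 reactions of this class counted, a single barrier moves by a median of 2.5 kcal/mol, the gap of a pair by a median of 0.5 kcal/mol, signs left aside; eight of ten gaps keep within 0.8 kcal/mol; the order that is called at M06-2X/def2-TZVP, in 18 pairs, stands at ωB97M-V/def2-TZVP in 14, is turned round in none and is too close to call in 4; this pair is one of those counted.

Where a further pair of the class comes in, the gap at M06-2X/def2-TZVP stands for the gap at ωB97M-V/def2-TZVP, give or take 0.8 kcal/mol in eight cases of ten; against a gap's 0.5 kcal/mol, a barrier's own median move is 2.5 kcal/mol: twice as much or more; these numbers leave aside how near either level comes to the truth.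

This pair's own move of the gap, 0.9 kcal/mol, lies beyond the 0.8 kcal/mol of eight in ten; the order of the two holds, with the trifluoromethoxy member the lower at M06-2X/def2-TZVP as at ωB97M-V/def2-TZVP.

How often such an estimate holds was counted on some computed cases of the class; for further cases it may hold less often.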